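What the forecaster could see was the pair of drawn structures, the list of bonds that change, and the kind of quantity asked for; what it could not see was any energy, length or bond order. The open chain is `[H]/[N:9]=[CH:1]\[C:5](C)=[C:2](\C)[N:3]=[CH2:4]`, and the folded product is `C[C-:2]1[N+:3](=[CH2:4])[C@@H:1]2[NH:9][C@@:5]21C`. In the reactant N9 is doubly bonded to C1, C1 is joined to C5, C5 is doubly bonded to C2, and C2 carries N3, which is doubly bonded to the methylene carbon C4. C5 and C2 each bear a methyl group. In the product a three-membered ring and a four-membered ring share one edge, C2 is drawn with a negative formal charge and N3 with a positive one. Two bonds form, C5-N9 and C1-N3, and nothing on the list breaks.

The forecaster reasoned that a product with two small fused rings and separated charges should lie high above the chain. It argued that the two ring closures would get no help from orbital symmetry, and that C1, C2 and C5 would have to pyramidalise on the way. The methyl groups were thought to offer nothing to the emerging negative charge on C2. The forecaster concluded that the barrier should be very high. It inferred that the saddle point would lie close to the product, with both new bonds already short. The forecaster judged N9 to be the more nucleophilic nitrogen, so it expected C5-N9 to be the shorter of the two contacts and C1-N3 the longer.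

The geometry of the saddle point comes first. The optimised structure has C5-N9 at 1.97 Å at the transition state. For this contact, the forecast of 1.95 Å for C5-N9 came out 0.02 Å too short, which counts as a hit. The other closure is found with C1-N3 at 1.56 Å, to be set beside C1-N3 at 1.50 Å at the product end of the path. The blind forecast of 2.05 Å for C1-N3 at the transition state came out 0.49 Å too long. The two lengths can be put side by side: C1-N3 at the transition state, 1.56 Å, is shorter than C5-N9, 1.97 Å. The forecaster's guess that C5-N9 would be the shorter contact does not hold. The structure is a true saddle point with a single imaginary frequency of 427i cm-1, and of the stretching of the two forming bonds in the imaginary mode, C5-N9 makes up 96%.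

Lengths alone say nothing about how the electrons have moved, and a convention is needed for that: the charges are IAO charges and the bond orders are of Wiberg's kind, in the IAO basis, at B3LYP-D3(BJ)/def2-SVP. By that measure C1-N3 has covered 92% of the way to its product bond order at the transition state, while C5-N9 has covered 54% of the way to its product bond order. The chain's own multiple bonds appear at the same point with a C2-C5 bond order of 1.27 and a C1-N9 bond order of 1.12. The attacking nitrogen of the four-membered ring carries a charge of -0.24 e on N3 at the reactant end of the path and a charge of 0.01 e on N3 at the transition state. Across the two closures, the two forming bonds have made 73% of their change in bond order on average. Regarding the place of the saddle point on the path, the blind forecast that the transition state would be late holds: the saddle point is late.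

The energies remain, and they too need a convention: unless something else is named, an energy here is an electronic energy at ωB97M-V/def2-TZVP on geometries from B3LYP-D3(BJ)/def2-SVP in the gas phase, and a barrier is counted from the minimum at the reactant end of the path. The folded product is reached with a reaction energy of 56.9 kcal/mol in electronic energy between the minima at the two ends of the path at ωB97M-V/def2-TZVP//B3LYP-D3(BJ)/def2-SVP in the gas phase. A check with a second functional on the same geometries yields a 69.6 kcal/mol barrier in electronic energy above the minimum at the reactant end of the path at M06-2X/def2-TZVP//B3LYP-D3(BJ)/def2-SVP in the gas phase. The climb to the saddle point comes out as a 69.7 kcal/mol barrier in electronic energy above the minimum at the reactant end of the path at ωB97M-V/def2-TZVP//B3LYP-D3(BJ)/def2-SVP in the gas phase. As to that height, the blind forecast of 70.0 kcal/mol for the barrier in electronic energy above the minimum at the reactant end of the path at ωB97M-V/def2-TZVP//B3LYP-D3(BJ)/def2-SVP in the gas phase came out 0.3 kcal/mol too high, which counts as a hit.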